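Start with the drawing, `CC[N+:6](=[CH2:3])[O-:5].C[C:4](C)=[CH:7]C(=O)C(F)(F)F>>CC[N:6]1[CH2:3][C@H:7](C(=O)C(F)(F)F)[C:4](C)(C)[O:5]1`. What sits on the reacting atoms? C7 carries the trifluoroacetyl group, C4 carries two methyl groups, and C3 is a bare methylene end. C3 and O5 both stand on N6. C3-C7 and O5-C4 are the two bonds that form, closing a ring of five atoms.

Now, what is changed? The group on N6: ethyl in this drawing, cyclopropyl in `[CH2:3]=[N+:6]([O-:5])C1CC1`. N6 forms neither new bond, but you find it next to C3 and O5, the two atoms of the dipole that do.

What would you expect from the structures alone? The forecaster reasoned that a cyclopropyl ring on N6 would feed its bent bonds into the dipole and stabilise the reactant more than an ethyl group could. The forecaster expected N6 to pyramidalize on the way to the transition state and part of that donation to be lost. The same donation should also help the overlap with the alkene. The ring should also sit close to the trifluoroacetyl group. The forecaster judged that these costs would outweigh the help. The forecaster concluded that the ethyl member would have the lower barrier and it guessed the size of the gap.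

Now for the energies: what follows is electronic energy at ωB97M-V/def2-TZVP on geometries from B3LYP-D3(BJ)/def2-SVP in the gas phase, with each barrier counted from the separated molecules, wherever nothing else is named. The blind forecast that the ethyl member would have the lower barrier holds: the barrier in electronic energy above the separated molecules at ωB97M-V/def2-TZVP//B3LYP-D3(BJ)/def2-SVP in the gas phase for the cyclopropyl member, 6.0 kcal/mol, is higher than that for the ethyl member, 2.9 kcal/mol. On the gap, the blind forecast of 1.2 kcal/mol for the gap by which the ethyl member would lie below the other, both barriers taken in electronic energy above the separated molecules at ωB97M-V/def2-TZVP//B3LYP-D3(BJ)/def2-SVP in the gas phase, came out 1.9 kcal/mol too small, which counts as a hit. Going from ethyl to cyclopropyl on N6, the barrier in electronic energy above the separated molecules at ωB97M-V/def2-TZVP//B3LYP-D3(BJ)/def2-SVP in the gas phase of the cyclopropyl member lies 3.1 kcal/mol above that of the ethyl member.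

Let us open up the two transition states, one bond at a time. The charges are IAO charges and the bond orders are of Wiberg's kind, in the IAO basis, at B3LYP-D3(BJ)/def2-SVP. The transition state is central in both members.

O5 stands directly on N6, so take its bond to C4. How far has O5-C4 come? The share of its change in bond order that O5-C4 has made at the transition state of the cyclopropyl member, 54%, is smaller than that at the transition state of the ethyl member, 60%. C3 is the other neighbour of N6. And C3-C7? The share of its change in bond order that C3-C7 has made at the transition state of the cyclopropyl member, 37%, is larger than that at the transition state of the ethyl member, 29%. Within each member, which bond has come further? O5-C4 is further along than C3-C7 at the transition state of the ethyl member, and at the transition state of the cyclopropyl member, C3-C7 is less advanced than O5-C4.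

What about the charges? Look at O5 again: the charge on O5 at the transition state of the ethyl member, -0.38 e, is more positive than that at the transition state of the cyclopropyl member, -0.41 e. And C7, the carbon with the trifluoroacetyl group? The ethyl member shows a charge of -0.29 e on C7 at the transition state of the ethyl member. The cyclopropyl member shows a charge of -0.27 e on C7 at the transition state of the cyclopropyl member. As for the two remaining ring carbons, the two members are about the same in the charge on C3 and the charge on C4, all at the transition state.

Where does the step end? The ethyl member comes to a reaction energy of -32.6 kcal/mol in electronic energy between the separate, relaxed molecules of the two sides at ωB97M-V/def2-TZVP//B3LYP-D3(BJ)/def2-SVP in the gas phase for the ethyl member. The cyclopropyl member comes to a reaction energy of -33.6 kcal/mol in electronic energy between the separate, relaxed molecules of the two sides at ωB97M-V/def2-TZVP//B3LYP-D3(BJ)/def2-SVP in the gas phase for the cyclopropyl member.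

Finally, how far does the gap between the barriers hang on the method? You can judge that for yourself: the barrier in electronic energy above the separated molecules at B3LYP-D3(BJ)/def2-SVP in the gas phase for the ethyl member, -1.2 kcal/mol, is lower than that for the cyclopropyl member, 2.1 kcal/mol.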